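`N#CC[N:7]=[N+:9]=[N-:6].C1CC1[C:8]#[CH:3]`

Two bonds have to be made: N7-C8 forms and N6-C3 forms. No bond is marked as breaking. The reaction as a whole is `N#CC[N:7]=[N+:9]=[N-:6].C1CC1[C:8]#[CH:3]>>N#CC[n:7]1[n:9][n:6][cH:3][c:8]1C1CC1`.

Which atoms are these? In the azide `N#CC[N:7]=[N+:9]=[N-:6]`, N7 is the nitrogen that bears the cyanomethyl group, N9 is the central nitrogen with the formal positive charge, and N6 is the terminal nitrogen with the formal negative charge. In the alkyne `C1CC1[C:8]#[CH:3]`, C8 carries the cyclopropyl group and C3 carries the hydrogen.

What ring does the product have? In `N#CC[n:7]1[n:9][n:6][cH:3][c:8]1C1CC1` the atoms N7, N9, N6, C3 and C8 make up a five-membered ring. The cyanomethyl group on N7 and the cyclopropyl group on C8 stand on neighbouring ring atoms.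

What becomes of the triple bond? As drawn, C8-C3 is a triple bond in the alkyne and a ring bond in the product, and the three-membered carbon ring and the cyano group are the same on both sides.

Where do the geometries come from? The saddle point and the minima on both sides were optimised at B3LYP-D3(BJ)/def2-SVP; every other level is a single point on those structures. For the energies, the level is B3LYP-D3(BJ)/def2-SVP in the gas phase and the energies are given in electronic energy, unless something else is named; a barrier is counted from the separated molecules.

How high is the barrier at the geometry's own level? The calculation finds a 12.0 kcal/mol barrier in electronic energy above the separated molecules at B3LYP-D3(BJ)/def2-SVP in the gas phase.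

What does a second level with the same functional name give? There the saddle point has a 17.0 kcal/mol barrier in electronic energy above the separated molecules at B3LYP/6-31G(d)//B3LYP-D3(BJ)/def2-SVP in the gas phase.

And the next level in the same basis set? The result is a 16.0 kcal/mol barrier in electronic energy above the separated molecules at M06-2X/6-31G(d)//B3LYP-D3(BJ)/def2-SVP in the gas phase.

What of the other level that shares the basis set of the geometry? It yields a 12.1 kcal/mol barrier in electronic energy above the separated molecules at PBE0-D3(BJ)/def2-SVP//B3LYP-D3(BJ)/def2-SVP in the gas phase.

And the one remaining level? The single points come to an 18.0 kcal/mol barrier in electronic energy above the separated molecules at ωB97M-V/def2-TZVP//B3LYP-D3(BJ)/def2-SVP in the gas phase.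

How much energy is set free between the two sides? The optimising level has a -75.2 kcal/mol reaction energy in electronic energy between the separate, relaxed molecules of the two sides at B3LYP-D3(BJ)/def2-SVP in the gas phase. Next comes a -69.9 kcal/mol reaction energy in electronic energy between the separate, relaxed molecules of the two sides at B3LYP/6-31G(d)//B3LYP-D3(BJ)/def2-SVP in the gas phase, and then a -80.2 kcal/mol reaction energy in electronic energy between the separate, relaxed molecules of the two sides at M06-2X/6-31G(d)//B3LYP-D3(BJ)/def2-SVP in the gas phase. The two levels still open give a -84.6 kcal/mol reaction energy in electronic energy between the separate, relaxed molecules of the two sides at PBE0-D3(BJ)/def2-SVP//B3LYP-D3(BJ)/def2-SVP in the gas phase and a -74.8 kcal/mol reaction energy in electronic energy between the separate, relaxed molecules of the two sides at ωB97M-V/def2-TZVP//B3LYP-D3(BJ)/def2-SVP in the gas phase.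

How does each barrier stand against that of the geometry's own level? Going from B3LYP-D3(BJ)/def2-SVP to B3LYP/6-31G(d)//B3LYP-D3(BJ)/def2-SVP, in electronic energy in the gas phase, raises the barrier, counted from the separated molecules, by 5.0 kcal/mol.

Going from B3LYP-D3(BJ)/def2-SVP to M06-2X/6-31G(d)//B3LYP-D3(BJ)/def2-SVP, in electronic energy in the gas phase, raises the barrier, counted from the separated molecules, by 4.0 kcal/mol.

Going from B3LYP-D3(BJ)/def2-SVP to PBE0-D3(BJ)/def2-SVP//B3LYP-D3(BJ)/def2-SVP, in electronic energy in the gas phase, moves the barrier, counted from the separated molecules, by 0.1 kcal/mol, which counts as about the same.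

Going from B3LYP-D3(BJ)/def2-SVP to ωB97M-V/def2-TZVP//B3LYP-D3(BJ)/def2-SVP, in electronic energy in the gas phase, raises the barrier, counted from the separated molecules, by 6.1 kcal/mol.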